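`CC(C)C/[C:5](C)=[S+:6]/[O-:8].FC(F)(F)[C:2]#[CH:4]>>CC(C)C[C@@:5]1(C)[S:6][O:8][CH:4]=[C:2]1C(F)(F)F`

`COc1ccc(/[C:5](C)=[S+:6]/[O-:8])cc1.FC(F)(F)[C:2]#[CH:4]>>COc1ccc([C@:5]2(C)[S:6][O:8][CH:4]=[C:2]2C(F)(F)F)cc1`

As drawn, from left to right, either reaction is a 1,3-dipolar cycloaddition of a sulfine (a thiocarbonyl oxide) to an alkyne.

In the isobutyl member and the 4-methoxyphenyl member alike, the alkyne is the same molecule: a terminal alkyne with a trifluoromethyl group on C2 and one hydrogen on C4. The sulfine core is also shared: C5 is double-bonded to S6, S6 carries a formal positive charge and is bonded to O8, and O8 carries a formal negative charge. C5 bears a methyl group in both. Two bonds form in each reaction: C5-C2 joins the carbon end of the sulfine to the substituted alkyne carbon, and O8-C4 joins its oxygen end to the terminal alkyne carbon. No bond breaks as drawn. C5-S6 drops to a single bond, and C2-C4 drops to a double bond. The one group that is changed sits on C5, an atom that gains a bond. The isobutyl member has a methylene carbon attached to C5, leading on to a branched end with two methyl groups. The 4-methoxyphenyl member has a benzene ring joined directly to C5, with a methoxy group para to that attachment. Each product is a neutral five-membered ring running C5, S6, O8, C4, C2 and back to C5, with a double bond between C4 and C2 and the trifluoromethyl group on C2. In the product, C5 is a stereocentre carrying the methyl group, the varied group, S6 and C2.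

The zero of both barriers is the separated molecules; every barrier below is an electronic energy in the gas phase; each structure is the one optimised at B3LYP-D3(BJ)/def2-SVP, whatever the level of its energy; a gap is called only where it is larger than 1.0 kcal/mol.

At B3LYP-D3(BJ)/def2-SVP one finds a barrier of 8.2 kcal/mol for the isobutyl member and of 5.7 kcal/mol for the 4-methoxyphenyl member; the gap is 2.5 kcal/mol, and the lower barrier is the 4-methoxyphenyl member's.

The barriers at ωB97M-V/def2-TZVP are 19.1 kcal/mol for the isobutyl member and 16.2 kcal/mol for the 4-methoxyphenyl member; between the two lies a gap of 2.9 kcal/mol, the 4-methoxyphenyl member being the lower.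

From B3LYP-D3(BJ)/def2-SVP to ωB97M-V/def2-TZVP the isobutyl member's barrier moves by +10.9 kcal/mol and the 4-methoxyphenyl member's by +10.5 kcal/mol; the gap between the two, counted as the 4-methoxyphenyl member's barrier less the isobutyl member's, changes from -2.5 kcal/mol to -2.9 kcal/mol, by 0.4 kcal/mol.

For the 562 pairs counted in this class, which 457 reactions make up, 10.3 kcal/mol is the median size of a barrier's move and 0.5 kcal/mol that of a gap's; eight of ten gaps move by 1.1 kcal/mol or less; the order that is called at B3LYP-D3(BJ)/def2-SVP, in 276 pairs, stands at ωB97M-V/def2-TZVP in 214, is turned round in none and is too close to call in 62; this pair is among those counted.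

As for a further pair of this class, take the gap at B3LYP-D3(BJ)/def2-SVP as the estimate of the gap at ωB97M-V/def2-TZVP, usually to within 1.1 kcal/mol; a barrier by itself moves by 10.3 kcal/mol in the median, at least twice as far as a gap (0.5 kcal/mol); none of these numbers says how accurate either level is.

The gap of this pair moves by 0.4 kcal/mol, which lies within the 1.1 kcal/mol that covers eight cases of ten; the 4-methoxyphenyl member has the lower barrier at B3LYP-D3(BJ)/def2-SVP and at ωB97M-V/def2-TZVP alike: the order holds.

How often such an estimate holds was counted on some computed cases of the class; for further cases it may hold less often.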